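`CO[C:3](=O)[C@@:5]1(C)[CH:2]=[CH:1][C:6](c2ccc(Br)cc2)=[CH:9]1`

I read the ring first. The ring has five carbons. Its atoms are C5, C2, C1, C6 and C9. C5 is the quaternary one. It carries a methyl group and the ester group, joined through the carbonyl carbon C3. C9 stands next to C5, bears one hydrogen and is double-bonded to C6. C6 carries the bromophenyl group. C2 is the other neighbour of C5, and it is double-bonded to C1. Here is the step as drawn: `CO[C:3](=O)[C@@:5]1(C)[CH:2]=[CH:1][C:6](c2ccc(Br)cc2)=[CH:9]1>>CO[C:3](=O)[C@H:9]1[C:5](C)=[CH:2][CH:1]=[C:6]1c1ccc(Br)cc1`. As drawn, from left to right, this step is a [1,5]-sigmatropic shift of an acyl group around a cyclopentadiene ring.

I commit to the bookkeeping. C3-C9 forms. C3-C5 breaks. C5-C2 rises to a double bond, and so does C6-C1. C9-C6 drops to a single bond, and so does C1-C2. C9 ends up carrying the ester group and its hydrogen, and C5 keeps the methyl group.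

Now I set down what the forecaster thought, ahead of any number. The forecaster reasoned that the ester carbon should migrate more readily than a plain alkyl group. The forecaster argued that the carbonyl could accept electron density from the diene in the bridged transition state. That should keep the barrier below what a methyl migration would need. The forecaster assumed that a single cyclic transition state would bridge C5 and C9 through C3. Breaking and forming should then run in concert. The forecaster expected the transition state midway along the path. It also expected one stage, with no intermediate or shoulder.

Before the path, I fix my terms. Unless something else is named, an energy here is an electronic energy at B3LYP-D3(BJ)/def2-SVP in the gas phase, and a barrier is counted from the minimum at the reactant end of the path. Charges are IAO charges and bond orders are Wiberg bond orders in the IAO basis.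

Where does the transition state lie? The transition state comes at 55% of the stretch of the path in which the bonds change. I look at the two bonds at C3 there, C3-C9 and C3-C5. In the calculation, 55% into the stretch of the path in which the bonds change, the electronic energy at B3LYP-D3(BJ)/def2-SVP in the gas phase stands at 26.8 kcal/mol above the minimum at the reactant end of the path; C3-C9 is 1.87 Å long (bond order 0.43), C3-C5 is 1.87 Å long (0.45). How far have the bond changes come at that point? The blind forecast that the transition state would be central holds: judged by how far the bond changes have come at the transition state, 49% on average (under 40% early, over 60% late), the transition state is central; the per cent of the stretch says where it lies on the way, which is another measure.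

Where does each bond stand midway through its change? C3-C9 is half changed at 57% of the stretch of the path in which the bonds change. C3-C5 is half changed at 55% of that stretch. On their sequence, the blind forecast that the two bonds would change together along the path is left without a verdict here. The forecast that the path would run in one stage holds: along the path the bonds change in one stage.

How high is the climb? The calculation finds a barrier in electronic energy above the minimum at the reactant end of the path at ωB97M-V/def2-TZVP//B3LYP-D3(BJ)/def2-SVP in the gas phase that comes to 29.6 kcal/mol. The path's own profile carries a barrier in electronic energy above the minimum at the reactant end of the path at B3LYP-D3(BJ)/def2-SVP in the gas phase that comes to 26.8 kcal/mol. The blind forecast of 27.0 kcal/mol for the barrier in electronic energy above the minimum at the reactant end of the path at B3LYP-D3(BJ)/def2-SVP in the gas phase was 0.2 kcal/mol too high, which counts as a hit.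

I check C3-C9 and C3-C5 once more on the descent. In the computed path, 97% into the stretch of the path in which the bonds change, the electronic energy at B3LYP-D3(BJ)/def2-SVP in the gas phase stands at 5.1 kcal/mol above the minimum at the reactant end of the path; C3-C9 is 1.56 Å long (bond order 0.88), C3-C5 is 2.25 Å long (0.06). The point at 97% of that stretch is not the path's end: its energy stands 11.1 kcal/mol above the minimum at the product end of the path. The step carries a -6.0 kcal/mol reaction energy in electronic energy between the minima at the two ends of the path at B3LYP-D3(BJ)/def2-SVP in the gas phase.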